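`Clc1cccc([C:3]#[N+:1][O-:8])c1.C1[CH:4]=[CH:5]1`

Student: If a paper quotes a barrier for this cycloaddition, how far does that number depend on the level named beside it?

Tutor: Begin with the atoms where the bonds change. At the saddle point the reacting atoms form a ring of five: C3, N1 and O8 from `Clc1cccc([C:3]#[N+:1][O-:8])c1`, and C4 and C5 from `C1[CH:4]=[CH:5]1`. In the first molecule C3 carries the chlorophenyl ring and is drawn with a triple bond to N1, which bears the positive formal charge; O8, at the end of the chain, bears the negative one. In the second molecule C4 and C5 are the two doubly bonded carbons of a three-membered ring.

Now read the product, `Clc1cccc([C:3]2=[N:1][O:8][C@H:5]3C[C@@H:4]23)c1`. Two bonds form: C3-C4 is a new bond, and O8-C5 is a new bond as well. C3-N1 drops to a double bond, and C4-C5 drops to a single bond. The three-membered carbon ring stays intact and ends up sharing the C4-C5 edge with the new heterocycle.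

The structures tell us which bonds change, and they stop there. How high is the saddle point above the two free molecules? And what does each level give for that height when the geometries are kept fixed?

To speak of energies we need a convention: barriers are counted from the separated molecules; unless something else is named they are given in electronic energy, in the gas phase, at B3LYP-D3(BJ)/def2-SVP. The saddle point and the minima on both sides were optimised at this level, and every other level is a single point on those structures.

At the geometry's own level the calculation finds a 5.2 kcal/mol barrier in electronic energy above the separated molecules at B3LYP-D3(BJ)/def2-SVP in the gas phase. The product side lies at a reaction energy in electronic energy between the separate, relaxed molecules of the two sides at B3LYP-D3(BJ)/def2-SVP in the gas phase that comes to -70.0 kcal/mol.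

Take away the dispersion term next, and what is left is an 11.3 kcal/mol barrier in electronic energy above the separated molecules at B3LYP/def2-SVP//B3LYP-D3(BJ)/def2-SVP in the gas phase. Here at B3LYP-D3(BJ)/def2-SVP, in electronic energy, the D3(BJ) dispersion term lowers the barrier, counted from the separated molecules, by 6.1 kcal/mol.

Then turn to another level. The single points yield an 11.6 kcal/mol barrier in electronic energy above the separated molecules at M06-2X/def2-TZVP//B3LYP-D3(BJ)/def2-SVP in the gas phase. As for the shift, going from B3LYP-D3(BJ)/def2-SVP to M06-2X/def2-TZVP//B3LYP-D3(BJ)/def2-SVP, in electronic energy in the gas phase, raises the barrier, counted from the separated molecules, by 6.4 kcal/mol. For the whole step this level has a reaction energy in electronic energy between the separate, relaxed molecules of the two sides at M06-2X/def2-TZVP//B3LYP-D3(BJ)/def2-SVP in the gas phase that comes to -71.8 kcal/mol.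

The remaining level comes with its own basis set. Its answer for the saddle point is a 9.7 kcal/mol barrier in electronic energy above the separated molecules at ωB97X-D/6-311+G(d,p)//B3LYP-D3(BJ)/def2-SVP in the gas phase. For the whole step it has a reaction energy in electronic energy between the separate, relaxed molecules of the two sides at ωB97X-D/6-311+G(d,p)//B3LYP-D3(BJ)/def2-SVP in the gas phase that comes to -73.4 kcal/mol. Against the geometry's own level, going from B3LYP-D3(BJ)/def2-SVP to ωB97X-D/6-311+G(d,p)//B3LYP-D3(BJ)/def2-SVP, in electronic energy in the gas phase, raises the barrier, counted from the separated molecules, by 4.5 kcal/mol.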